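`[CH:9]#[N+:3][S-:2].CN(C)[C:7]#[N:1]`

Look at the two partners as drawn. In one of them, C9 carries a single hydrogen and a triple bond to N3, which bears a formal positive charge. N3 is bonded to S2, which bears a formal negative charge. In the other partner, C7 carries a dimethylamino group and a triple bond to N1.

Now write out the step: `[CH:9]#[N+:3][S-:2].CN(C)[C:7]#[N:1]>>CN(C)[c:7]1[s:2][n:3][cH:9][n:1]1`. Two new bonds form, C9-N1 and S2-C7. The drawn product holds a five-membered ring, with the dimethylamino group still on its carbon.

As drawn, from left to right, this step is a 1,3-dipolar cycloaddition of a nitrile sulfide to a nitrile.

How high is the barrier of this step? Which energy do you mean when you say "the barrier", and where do you start the count? Let us take these questions one at a time.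

Energies are given in electronic energy at ωB97M-V/def2-TZVP//B3LYP-D3(BJ)/def2-SVP in the gas phase, unless something else is named, and a barrier is counted from the separated molecules. On that convention the step has a barrier of 5.3 kcal/mol in electronic energy above the separated molecules at ωB97M-V/def2-TZVP//B3LYP-D3(BJ)/def2-SVP in the gas phase.

Now go through the kinds of energy one by one. What happens once you include zero-point energy? The calculation arrives at a barrier of 7.1 kcal/mol in electronic energy with zero-point energy above the separated molecules at ωB97M-V/def2-TZVP//B3LYP-D3(BJ)/def2-SVP in the gas phase. Take enthalpy next, and you read a barrier of 6.1 kcal/mol in enthalpy above the separated molecules at ωB97M-V/def2-TZVP//B3LYP-D3(BJ)/def2-SVP in the gas phase.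

The free energy of activation is the gap in free energy between the transition state and the species the count starts from. With the harmonic treatment, the step has a barrier of 18.1 kcal/mol in free energy (harmonic, 1 atm) above the separated molecules at ωB97M-V/def2-TZVP//B3LYP-D3(BJ)/def2-SVP in the gas phase. What about the low modes? Treated after Grimme, they give a barrier of 18.4 kcal/mol in free energy (low modes after Grimme, 1 atm) above the separated molecules at ωB97M-V/def2-TZVP//B3LYP-D3(BJ)/def2-SVP in the gas phase.

And the standard state? Switch it, and the harmonic treatment gives a barrier of 16.2 kcal/mol in free energy (harmonic, 1 M) above the separated molecules at ωB97M-V/def2-TZVP//B3LYP-D3(BJ)/def2-SVP in the gas phase. The Grimme treatment of the low modes then gives a barrier of 16.5 kcal/mol in free energy (low modes after Grimme, 1 M) above the separated molecules at ωB97M-V/def2-TZVP//B3LYP-D3(BJ)/def2-SVP in the gas phase.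

Up to now, every count has started from the separated molecules. Where else can it start? The two partners also form a complex, the minimum at the reactant end of the path. Counted from that complex, the step has a barrier of 14.0 kcal/mol in electronic energy above the complex of the two partners at ωB97M-V/def2-TZVP//B3LYP-D3(BJ)/def2-SVP in the gas phase. In free energy with the Grimme treatment, the same zero gives a barrier of 15.9 kcal/mol in free energy (low modes after Grimme, 1 atm) above the complex of the two partners at ωB97M-V/def2-TZVP//B3LYP-D3(BJ)/def2-SVP in the gas phase.

How far apart do the two zeros lie? Counted from the complex of the two partners the barrier in electronic energy at B3LYP-D3(BJ)/def2-SVP in the gas phase is 11.0 kcal/mol higher than counted from the separated molecules. Keep basis-set superposition in mind: with a double-zeta basis, partners that sit close use each other's basis functions, so the complex and the saddle point both come out a few kcal/mol too low relative to the separated molecules.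

Where does the step lead? The step has a reaction energy of -59.2 kcal/mol in electronic energy between the minima at the two ends of the path at ωB97M-V/def2-TZVP//B3LYP-D3(BJ)/def2-SVP in the gas phase. The calculation finds a reaction energy of -53.0 kcal/mol in electronic energy between the minima at the two ends of the path at B3LYP-D3(BJ)/def2-SVP in the gas phase.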